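`N#CC[CH2:1][c:7]1[n:6][o:4][c:2](=O)[o:3]1`

Let us start with what hangs on the ring. The reactant carries a ring of five atoms, with a chain ending in a cyano group on one of its carbons. That chain is attached through its methylene end, C1, to C7. C7 has N6 and O3 as ring neighbours, N6 is bonded to O4, and C2 stands between O4 and O3 and bears the carbonyl oxygen. Here is the step as drawn: `N#CC[CH2:1][c:7]1[n:6][o:4][c:2](=O)[o:3]1>>N#CC[CH2:1][N:6]=[C:7]=[O:3].O=[C:2]=[O:4]`. As drawn, from left to right, this step is a loss of carbon dioxide from a dioxazolone to an isocyanate (the Lossen type).

Now we read the two sides against each other. The C1-N6 bond forms and C1-C7 breaks, so the chain moves from C7 to N6. N6-O4 breaks and C2-O3 breaks, so C2 leaves with O4 and its carbonyl oxygen as carbon dioxide. C7-O3 rises to a double bond, and O4-C2 rises to a double bond. How high is the saddle point that all of this passes through? From where do we count that height? And what happens to the number when we keep the structures and change the level?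

We need one convention for the energies: barriers are counted from the reactant at its lowest located minimum; unless something else is named they are given in electronic energy, in the gas phase, at ωB97M-V/def2-TZVP//B3LYP-D3(BJ)/def2-SVP. With that agreed, the calculation finds a 41.0 kcal/mol barrier in electronic energy above the reactant at its lowest located minimum at ωB97M-V/def2-TZVP//B3LYP-D3(BJ)/def2-SVP in the gas phase.

Now the starting point of the count. Our step has one reactant molecule, and the minimum at the reactant end of the path is a second place to start. Starting there, the calculation gives a 41.1 kcal/mol barrier in electronic energy above the minimum at the reactant end of the path at ωB97M-V/def2-TZVP//B3LYP-D3(BJ)/def2-SVP in the gas phase.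

Next we turn to the level, and we leave the geometries alone. With the saddle point and the minima on both sides kept as optimised at B3LYP-D3(BJ)/def2-SVP, the barrier in electronic energy above the reactant at its lowest located minimum in the gas phase comes to 38.0 kcal/mol at B3LYP-D3(BJ)/def2-SVP, 42.2 kcal/mol at M06-2X/6-311+G(d,p), 47.6 kcal/mol at M06-2X/6-31G(d), 45.6 kcal/mol at PBE0-D3(BJ)/def2-SVP and 41.0 kcal/mol at ωB97M-V/def2-TZVP. We write each shift on the board in turn. Set against B3LYP-D3(BJ)/def2-SVP, M06-2X/6-311+G(d,p)//B3LYP-D3(BJ)/def2-SVP raises the barrier, counted from the reactant at its lowest located minimum, by 4.2 kcal/mol, both in electronic energy in the gas phase. Next on the board, set against B3LYP-D3(BJ)/def2-SVP, M06-2X/6-31G(d)//B3LYP-D3(BJ)/def2-SVP raises the barrier, counted from the reactant at its lowest located minimum, by 9.6 kcal/mol, both in electronic energy in the gas phase. The last entry joins them: set against B3LYP-D3(BJ)/def2-SVP, PBE0-D3(BJ)/def2-SVP//B3LYP-D3(BJ)/def2-SVP raises the barrier, counted from the reactant at its lowest located minimum, by 7.6 kcal/mol, both in electronic energy in the gas phase.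

Where does the step lead? The computed path has a reaction energy in electronic energy between the minima at the two ends of the path at B3LYP-D3(BJ)/def2-SVP in the gas phase that comes to -45.8 kcal/mol. The calculation shows a reaction energy in electronic energy between the minima at the two ends of the path at ωB97M-V/def2-TZVP//B3LYP-D3(BJ)/def2-SVP in the gas phase that comes to -40.8 kcal/mol.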